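The forecaster had only the drawings to go on: the two structures, the bonds that change, the level, the medium and what was asked. It saw no number from the calculation, neither an energy nor a length.

The step as drawn is `CO[c:5]1[cH:4][cH:6]o[cH:2]1.C/[N:7]=[CH:9]/C1CC1>>CO[C:5]1=[CH:4][C@H:6]2O[C@@H:2]1[C@@H:9](C1CC1)[N:7]2C`. As drawn, from left to right, this step is a hetero-Diels-Alder reaction of a diene with a heterodienophile. Partner A is `CO[c:5]1[cH:4][cH:6]o[cH:2]1`, which bears C2, C4, C5 and C6, and partner B is `C/[N:7]=[CH:9]/C1CC1`, which bears N7 and C9.

Look at the drawing the way you would look at any planned coupling. The five-membered ring of partner A carries a methoxy group on C5, and partner B carries a cyclopropyl group on C9 and a methyl group on N7. Two bonds form, C2-C9 and C6-N7. The ring oxygen stays in place and ends up as a bridge between C2 and C6 in the bicyclic product. C2-C5 and C4-C6 drop to single bonds, C5-C4 rises to a double bond, and C9-N7 drops to a single bond.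

The forecaster reasoned that the methoxy oxygen on C5 would push electron density onto C2 and make C2 the most nucleophilic end of the diene. It reasoned that C9 would be the electrophilic end of the carbon-nitrogen double bond and that N7 would be the more electron-rich end. The forecaster concluded that this polar push should set the pace, with C2-C9 further on at the transition state and C6-N7 trailing. It expected C6-N7 to stay clearly longer than C2-C9 at that point. The forecaster judged that the trailing C6-N7 bond would still leave the transition state central overall. The forecaster argued that the furan ring would have to give up its special ring stabilisation and that an unactivated carbon-nitrogen double bond would be a weak partner even for a furan with a methoxy group. It expected both costs to show up in the barrier.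

Now for the calculation. A chemist reading it wants three things: how far apart the reacting ends still are, how much of the bonding has changed, and what the climb costs.

The transition state in the calculation has a single imaginary frequency of 558i cm-1, and along the path the bonds change in one stage. The reacting atoms form a ring of six atoms there, in the endo shape. On the carbon-carbon side, the optimised structure has C2-C9 measuring 2.05 Å at the transition state. The forecast of 2.12 Å for C2-C9 was 0.07 Å too long, which counts as a hit. The carbon-nitrogen side comes in with C6-N7 measuring 2.02 Å. The forecast of 2.55 Å for C6-N7 was 0.53 Å too long. For scale, the product has C2-C9 measuring 1.57 Å at the product end of the path and C6-N7 measuring 1.48 Å.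

Next, the bonding at that point. Bond orders are Wiberg bond orders in the IAO basis and charges are IAO charges, at B3LYP-D3(BJ)/def2-SVP. Within the old ring of partner A, the calculation shows a bond order of 1.49 for C5-C4 at the transition state, a bond order of 1.17 for C2-C5 and a bond order of 1.26 for C4-C6. Across the carbon-nitrogen bond of partner B sits a bond order of 1.38 for C9-N7. For the new bonds, the bond order of C2-C9 at the transition state, 0.49, and that of C6-N7, 0.45, are about the same. C2-C9 stands at 52% of its change in bond order at the transition state, and C6-N7 stands at 46% of its change in bond order. The two forming bonds have made 49% of their change in bond order on average, with a synchronicity of 0.94 at the transition state. The blind forecast that the transition state would be central holds: the transition state is central.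

Then the electrons. Partner A has given up 0.15 e of charge at the transition state, and partner B has taken up 0.15 e of charge at the transition state. On the orbital side, the gap from the HOMO of partner A to the LUMO of partner B at B3LYP-D3(BJ)/def2-SVP, 5.8 eV, is smaller than the gap from the HOMO of partner B to the LUMO of partner A at B3LYP-D3(BJ)/def2-SVP, 6.9 eV.

What does the climb cost? Unless something else is named, barriers are counted from the separated molecules and given in electronic energy, in the gas phase, at ωB97X-D/def2-SVP//B3LYP-D3(BJ)/def2-SVP. The electronic distortion energy of partner B at B3LYP-D3(BJ)/def2-SVP in the gas phase, 18.0 kcal/mol, is smaller than that of partner A, 28.2 kcal/mol. Set against that is an electronic interaction energy of -21.4 kcal/mol between the two distorted partners at the transition state at B3LYP-D3(BJ)/def2-SVP in the gas phase. Over the whole step the calculation has a -9.9 kcal/mol reaction energy at ωB97X-D/def2-SVP//B3LYP-D3(BJ)/def2-SVP in the gas phase, in electronic energy, between the separate, relaxed molecules of the two sides. For the barrier, one figure is a 24.7 kcal/mol barrier at B3LYP-D3(BJ)/def2-SVP in the gas phase, in electronic energy, above the separated molecules. The reference figure is a 25.5 kcal/mol barrier at ωB97X-D/def2-SVP//B3LYP-D3(BJ)/def2-SVP in the gas phase, in electronic energy, above the separated molecules. The blind forecast of 26.0 kcal/mol for the barrier in electronic energy above the separated molecules at ωB97X-D/def2-SVP//B3LYP-D3(BJ)/def2-SVP in the gas phase was 0.5 kcal/mol too high, which counts as a hit.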